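How large is the barrier of `[H]/N=C(/C)[N+:1](C)([O-:5])[CH:7]=C>>[H]/N=C(/C)[N:1](C)[O:5][CH:7]=C` in two kinds of calculation, and what do I allow for on a next step of its class?

The bond C7-O5 has to be made and the bond N1-C7 has to be broken. The steps of one class all share one pattern of changing bonds between the same elements; in this step a carbon-oxygen bond forms and a carbon-nitrogen bond breaks; the members are steps that start from one molecule, taken from a public data set and computed anew. Membership goes by the changing bonds and by which of them share an atom, not by what else the molecule bears; the largest member has 10 non-hydrogen atoms.

Let us read the reactant as drawn. It is one open-chain molecule with opposite formal charges on two neighbouring atoms. N1 carries the positive charge and four bonds: to O5, to a methyl group, to C7 and to the carbon of an imine unit. That imine carbon bears a methyl group of its own and a double bond to a nitrogen that holds one hydrogen. O5 is bonded to N1 alone and carries the negative charge. C7 is the inner carbon of a vinyl group: it holds one hydrogen, and a double bond joins it to a terminal methylene carbon. The two changing bonds share C7, which gives up N1 and takes O5 as its partner. In the product, `[H]/N=C(/C)[N:1](C)[O:5][CH:7]=C`, the new C7-O5 bond makes O5 a two-bonded oxygen between N1 and C7, N1 is a neutral nitrogen with three bonds, and both formal charges are gone.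

Both barriers are electronic energies in the gas phase, counted from the minimum at the reactant end of the path, on geometries from B3LYP-D3(BJ)/def2-SVP. This step's barrier is 27.3 kcal/mol at B3LYP-D3(BJ)/def2-SVP and 29.7 kcal/mol at ωB97M-V/def2-TZVP: it moves by +2.4 kcal/mol. That move has a median of +0.6 kcal/mol in its class (145 steps computed alike) and runs from -2.4 kcal/mol to +2.8 kcal/mol in eight of ten: this step lies inside that span. A median move of +0.6 kcal/mol is less than the scatter around it: the allowance counts for more than the median; take the barrier at B3LYP-D3(BJ)/def2-SVP of a next step computed alike and add the median of its class; the barrier at ωB97M-V/def2-TZVP should lie within 3.0 kcal/mol of that: the sum lay that near in eight of ten or more of the steps counted. With nothing added this step's barriers at B3LYP-D3(BJ)/def2-SVP and at ωB97M-V/def2-TZVP lie 2.4 kcal/mol apart; with the median added the sum reads 27.9 kcal/mol and misses by 1.8 kcal/mol: within the allowance. The 145 steps counted include this step.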